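`C[C:3]1=[C:4](c2ncco2)[N:8](C)[C:6](=[O:1])[C:7]1=O`

The bonds that have to break are N8-C6 and C6-C7 in `C[C:3]1=[C:4](c2ncco2)[N:8](C)[C:6](=[O:1])[C:7]1=O>>C[C:3](/[C:4](c1ncco1)=[N:8]/C)=[C:7]=O.[C-:6]#[O+:1]`. As drawn, from left to right, this step is a loss of carbon monoxide from a pyrrole-2,3-dione to an imidoylketene. Nothing forms between atoms that were unbonded: the four other changes all sit on bonds already present. The starting material is a five-membered ring of C3, C4, N8, C6 and C7. C3 carries a methyl group and is double-bonded to C4. C4 carries an oxazole ring, attached through the ring carbon that lies between its nitrogen and its oxygen. N8 is the ring nitrogen, bonded to C4 and C6, and it carries a second methyl group. C6 is an amide carbonyl carbon, double-bonded to O1. C7 is a ketone carbonyl carbon with its own oxygen, bonded to C6 and C3. Breaking N8-C6 and C6-C7 takes C6 out of the ring on both sides, with O1 still attached, and the ring is open. N8-C4 rises to a double bond. C7-C3 rises to a double bond. C3-C4 drops to a single bond. C6-O1, a double bond in the ring, is a triple bond in carbon monoxide, where C6 bears a formal negative charge and O1 a formal positive one. New in the open-chain product are a carbon-nitrogen double bond, with C4 bearing the oxazole ring and N8 its methyl group, and a ketene unit, with C3 bearing its methyl group and doubly bonded to C7, which keeps its oxygen. The oxazole ring and both methyl groups take no part in the bond changes. Counted from the reactant at its lowest located minimum; in this class one molecule passes through the saddle point; all at B3LYP-D3(BJ)/def2-SVP in the gas phase, the geometries and harmonic frequencies too. The energy that vibrations keep at absolute zero, the zero-point energy, differs between starting point and saddle point: that difference is added. 53.4 kcal/mol in electronic energy, 49.9 kcal/mol with zero-point energy: a correction of -3.5 kcal/mol. In the 176 reactions counted for this class the median correction is -3.5 kcal/mol, four in five from -3.7 kcal/mol to -3.2 kcal/mol. Taking 3.5 kcal/mol off the electronic barrier of each of these reactions gave the one with zero-point energy to within 0.3 kcal/mol in at least four cases in five: the margin to keep. Here: 49.9 kcal/mol with the median correction, 49.9 kcal/mol by the calculation: 0.0 kcal/mol apart, inside the margin.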